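`COC[C:8]1=[CH:7][C@H:4](c2ccccc2)[N:2]=[N:3][CH2:6]1>>COC[C:8](/[CH:7]=[CH:4]/c1ccccc1)=[CH2:6].[N:2]#[N:3]`

`N#CC[C:8]1=[CH:7][C@@H:4](c2ccccc2)[N:2]=[N:3][CH2:6]1>>N#CC[C:8](/[CH:7]=[CH:4]/c1ccccc1)=[CH2:6].[N:2]#[N:3]`

As drawn, from left to right, either reaction is a retro-Diels-Alder loss of dinitrogen from a 3,6-dihydropyridazine to a diene.

Same in both: a six-membered ring of four carbons and two nitrogens, the two nitrogens joined by a double bond. Going round the ring of either reactant: C4, N2, N3, C6, C8, C7, and back to C4. C4 carries a phenyl ring and one hydrogen, C6 is a methylene carbon, C7 carries one hydrogen, and C7-C8 is the ring's carbon-carbon double bond.

The drawn change is also the same in both reactions. C4-N2 breaks and C6-N3 breaks, so the ring opens and the two nitrogens leave as one unit. No bond forms between atoms that were unbonded. The rest is a reshuffle of bond orders along the same skeleton: C4-C7 rises to a double bond, C8-C6 rises to a double bond, C7-C8 drops to a single bond, and N3-N2 becomes a triple bond.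

The one change from member to member is the group on C8: in the methoxymethyl member a methylene carbon carrying a methoxy oxygen, in the cyanomethyl member a methylene carbon carrying a cyano group. C4 and C6 are the carbons that lose a bond to nitrogen, and the group sits on neither of them. Its ring atom, C8, is directly bonded to C6 and lies two bonds from C4, through C7.

Each reaction gives dinitrogen and an open-chain diene. In that diene C6 is the methylene end, C8 bears the varied group, and C4 bears the phenyl ring, with phenyl and C8 drawn trans across C4-C7.

Two barriers that lie 1.0 kcal/mol or less apart count as too close to call; for either member a barrier is the height above the reactant at its lowest located minimum; both kinds of energy are asked on one set of geometries, optimised at B3LYP-D3(BJ)/def2-SVP, with the harmonic frequencies from there; every barrier below is computed at B3LYP-D3(BJ)/def2-SVP in the gas phase; a zero-point-corrected energy holds the electronic energy and the zero-point energy of the harmonic vibrations.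

In electronic energy the calculation gives 6.1 kcal/mol for the methoxymethyl member and 7.5 kcal/mol for the cyanomethyl member; the gap is 1.4 kcal/mol, and the lower barrier is the methoxymethyl member's.

The methoxymethyl member's barrier stands at 5.0 kcal/mol and the cyanomethyl member's at 5.6 kcal/mol in the zero-point-corrected energy; at 0.6 kcal/mol apart the two are too close to call.

The barriers move by -1.1 kcal/mol for the methoxymethyl member and by -1.9 kcal/mol for the cyanomethyl member between electronic energy and the zero-point-corrected energy: the gap (the cyanomethyl member's barrier less the methoxymethyl member's) goes from +1.4 kcal/mol to +0.6 kcal/mol and so moves by 0.8 kcal/mol.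

Over 315 counted pairs, made of 253 reactions of this class, by size, the median move is 1.8 kcal/mol for a barrier and 0.1 kcal/mol for a gap, and eight gaps of ten move by 0.3 kcal/mol or less; among the 144 pairs with a called gap in electronic energy the order is the same in the zero-point-corrected energy for 131, the other way round for none and too close to call for 13; this pair is one of those counted.

When a further pair of the class is taken up, the estimate of the gap in the zero-point-corrected energy is the gap in electronic energy, to within 0.3 kcal/mol in eight cases of ten; a barrier by itself moves by 1.8 kcal/mol in the median, at least twice as far as a gap (0.1 kcal/mol); how true the harmonic treatment is lies outside these numbers.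

This pair's own move of the gap, 0.8 kcal/mol, lies beyond the 0.3 kcal/mol of eight in ten; the order of the two is called in electronic energy and too close to call in the zero-point-corrected energy.

How often such an estimate holds was counted on some computed cases of the class; for further cases it may hold less often.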